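Let us put on the board what the forecaster could see, and what stayed hidden from it. It had the drawn reaction `ON=C1C[O:4][CH2:8]1>>[H][H].O/N=C1/C[O+:4]=[C-:8]1`, the list of bonds that change, and the method and medium; it had no number from the calculation.

We read the drawing together. The reactant `ON=C1C[O:4][CH2:8]1` is a four-membered ring with one oxygen, O4, and an oxime on the ring carbon next to C8. C8 carries the two hydrogens H8a and H8b. In this step C8-H8b breaks and C8-H8a breaks, while H8b-H8a forms, so dihydrogen leaves from a single carbon. What remains is `O/N=C1\[C-:8]=[O+:4]C1`, drawn with a double bond between O4 and C8, a positive formal charge on O4 and a negative one on C8.

Now the reasoning from the structures alone. The forecaster reasoned that two carbon-hydrogen bonds are given up for one bond between the hydrogens and a partial pi bond from O4 to C8. It reasoned that such a step costs a great deal of energy, and that the transition state would therefore lie late. The forecaster thought the lone pair on O4 would ease the climb, but it expected that help to be only partial in the small ring. As for geometry, the forecaster pictured an uneven departure of the two hydrogens. It expected H8b to be the one already far from C8, and it expected H8a to be merely stretched.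

We turn to the calculation, and we begin with geometry. Both hydrogens start alike, with a C8-H8b distance of 1.11 Å at the reactant end of the path and a C8-H8a distance of 1.11 Å. At the saddle point the optimised structure has a C8-H8b distance of 1.30 Å at the transition state. For this bond, the forecast of 1.62 Å for C8-H8b was 0.32 Å too long. The other hydrogen is the next to ask about, and for it we find a C8-H8a distance of 1.91 Å. The forecast of 1.28 Å for C8-H8a was 0.63 Å too short. Between the two hydrogens there is an H8b-H8a distance of 0.93 Å, to be set beside an H8b-H8a distance of 0.76 Å at the product end of the path. The motion across the saddle point belongs to a single imaginary frequency of 806i cm-1.

How far have the bonds come by then? One word on bookkeeping: the bond orders are of Wiberg's kind, in the IAO basis and the charges are IAO charges, at B3LYP-D3(BJ)/def2-SVP. For the two breaking bonds, C8-H8b has made 45% of its change in bond order at the transition state, and C8-H8a has made 58% of its change in bond order. For the new bond, H8b-H8a has made 44% of its change in bond order. The bond to oxygen takes part as well, with a bond order of 1.21 for O4-C8. Over the whole set, on average the three forming and breaking bonds stand at 49% of their change in bond order. On the place of the saddle point along the path, the blind forecast that the transition state would be late does not hold: the transition state is central.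

That leaves the height of the climb. Our convention is this: barriers are counted from the minimum at the reactant end of the path; unless something else is named they are given in electronic energy, in the gas phase, at M06-2X/def2-TZVP//B3LYP-D3(BJ)/def2-SVP. The two ends of the path are separated by a reaction energy in electronic energy between the minima at the two ends of the path at M06-2X/def2-TZVP//B3LYP-D3(BJ)/def2-SVP in the gas phase that comes to 79.4 kcal/mol. For the saddle point itself the computed result is a barrier in electronic energy above the minimum at the reactant end of the path at M06-2X/def2-TZVP//B3LYP-D3(BJ)/def2-SVP in the gas phase that comes to 94.9 kcal/mol. Against that number, the blind forecast of 88.0 kcal/mol for the barrier in electronic energy above the minimum at the reactant end of the path at M06-2X/def2-TZVP//B3LYP-D3(BJ)/def2-SVP in the gas phase was 6.9 kcal/mol too low.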